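Read as drawn, the reactant `C[C:8](=[O:3])[C:1](=[C:7](C)[CH3:2])c1ccncc1` carries a carbonyl group at C8, with O3 as its oxygen and a methyl group as its other substituent. C8 is bonded to C1, which bears a pyridyl ring and is joined by a double bond to C7. C7 carries two methyl groups, one of them being C2 with its hydrogen H2. The step as drawn is `C[C:8](=[O:3])/[C:1](c1ccncc1)=[C:7](/C)[CH3:2]>>C/[C:8]([OH:3])=[C:1](\c1ccncc1)[C:7](C)=[CH2:2]`. The H2-O3 bond forms and the H2-C2 bond breaks. C2-C7 rises to a double bond, C1-C8 rises to a double bond, C7-C1 drops to a single bond and C8-O3 drops to a single bond.

As drawn, from left to right, this step is a [1,5] sigmatropic shift of hydrogen from a methyl group, cis to the carbonyl group, to the oxygen of an enone or enal, giving a dienol.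

The forecaster mistakenly reasoned that the carbon-hydrogen bond being broken was unactivated, when that bond is in fact allylic, at the γ position of the enone. It reasoned that the migrating hydrogen would have to bridge long distances. The forecaster judged that the pyridyl ring would give the transition state no real electronic help. It concluded that the barrier would stand in the middle of the range it assumed for uncatalysed enolizations of this kind. The forecaster reasoned that the step should be endothermic, with a carbon-oxygen double bond traded for a weaker carbon-carbon double bond and a hydroxyl group. It expected the conjugated dienol with the aryl ring to recover part of that loss.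

For what comes next, unless the sentence names something else, read every energy as electronic energy at ωB97M-V/def2-TZVP on geometries from B3LYP-D3(BJ)/def2-SVP in the gas phase and every barrier as measured from the reactant at its lowest located minimum. The calculation finds a barrier that comes to 30.1 kcal/mol in electronic energy above the reactant at its lowest located minimum at ωB97M-V/def2-TZVP//B3LYP-D3(BJ)/def2-SVP in the gas phase. The blind forecast of 46.0 kcal/mol for the barrier in electronic energy above the reactant at its lowest located minimum at ωB97M-V/def2-TZVP//B3LYP-D3(BJ)/def2-SVP in the gas phase proved 15.9 kcal/mol too high.

The next kind of energy on the ladder yields a barrier that comes to 27.4 kcal/mol in electronic energy with zero-point energy above the reactant at its lowest located minimum at ωB97M-V/def2-TZVP//B3LYP-D3(BJ)/def2-SVP in the gas phase. Enthalpy comes after it, with a barrier that comes to 26.8 kcal/mol in enthalpy above the reactant at its lowest located minimum at ωB97M-V/def2-TZVP//B3LYP-D3(BJ)/def2-SVP in the gas phase. The free energy of activation is the free-energy difference between the transition state and the reactant, the quantity from which transition-state theory takes a rate constant. The harmonic treatment gives a barrier that comes to 28.6 kcal/mol in free energy (harmonic, 1 atm) above the reactant at its lowest located minimum at ωB97M-V/def2-TZVP//B3LYP-D3(BJ)/def2-SVP in the gas phase. A different treatment of the low modes yields a barrier that comes to 28.1 kcal/mol in free energy (low modes after Grimme, 1 atm) above the reactant at its lowest located minimum at ωB97M-V/def2-TZVP//B3LYP-D3(BJ)/def2-SVP in the gas phase. The standard state comes last, and the harmonic treatment there gives a barrier that comes to 28.6 kcal/mol in free energy (harmonic, 1 M) above the reactant at its lowest located minimum at ωB97M-V/def2-TZVP//B3LYP-D3(BJ)/def2-SVP in the gas phase. The low-mode treatment on the same footing gives a barrier that comes to 28.1 kcal/mol in free energy (low modes after Grimme, 1 M) above the reactant at its lowest located minimum at ωB97M-V/def2-TZVP//B3LYP-D3(BJ)/def2-SVP in the gas phase.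

Other levels on the same geometries come next: on the geometries optimised at B3LYP-D3(BJ)/def2-SVP, the saddle point's and those of the minima on both sides, the barrier in electronic energy above the reactant at its lowest located minimum in the gas phase comes to 26.9 kcal/mol at B3LYP-D3(BJ)/def2-SVP, 25.8 kcal/mol at PBE0-D3(BJ)/def2-TZVP, 30.1 kcal/mol at ωB97X-D/def2-TZVP and 30.1 kcal/mol at ωB97M-V/def2-TZVP. Measured against the geometry's own level, from B3LYP-D3(BJ)/def2-SVP to PBE0-D3(BJ)/def2-TZVP//B3LYP-D3(BJ)/def2-SVP the barrier, counted from the reactant at its lowest located minimum, falls by 1.1 kcal/mol; both barriers are in electronic energy in the gas phase. From B3LYP-D3(BJ)/def2-SVP to ωB97X-D/def2-TZVP//B3LYP-D3(BJ)/def2-SVP the barrier, counted from the reactant at its lowest located minimum, rises by 3.2 kcal/mol; both barriers are in electronic energy in the gas phase.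

The path closes with an 8.4 kcal/mol reaction energy in electronic energy between the minima at the two ends of the path at ωB97M-V/def2-TZVP//B3LYP-D3(BJ)/def2-SVP in the gas phase. It also carries a 9.3 kcal/mol reaction energy in electronic energy between the minima at the two ends of the path at B3LYP-D3(BJ)/def2-SVP in the gas phase. The step also shows an 8.4 kcal/mol reaction energy in electronic energy between the reactant and the product, each at its lowest located minimum at ωB97M-V/def2-TZVP//B3LYP-D3(BJ)/def2-SVP in the gas phase. The blind forecast of 8.0 kcal/mol for the reaction energy in electronic energy between the reactant and the product, each at its lowest located minimum at ωB97M-V/def2-TZVP//B3LYP-D3(BJ)/def2-SVP in the gas phase proved 0.4 kcal/mol too low, which counts as a hit.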